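Start with what sits on and next to the reacting atoms in this reaction: `C[C@H:2]1[CH:9]=[C:5](C2OCCO2)[CH2:3][N:6]=[N:4]1>>C/[CH:2]=[CH:9]/[C:5](C1OCCO1)=[CH2:3].[N:6]#[N:4]`. As drawn, from left to right, this step is a retro-Diels-Alder loss of dinitrogen from a 3,6-dihydropyridazine to a diene.

What do you see in the reactant? It is a six-membered ring of four carbons and two nitrogens, running C2, C9, C5, C3, N6, N4 and back to C2. N6 and N4 are joined by a double bond, and each nitrogen has one ring carbon as its other neighbour: C3 on N6, C2 on N4. What does C2 bear? A methyl group and one hydrogen, and it is the one stereocentre of the molecule as drawn. C3 is a methylene carbon with two hydrogens. On the other side of the ring stands the carbon-carbon double bond C9-C5. C9 carries one hydrogen. C5 carries a dioxolane ring, attached through the carbon that lies between that ring's two oxygens, and none of the bonds of the dioxolane ring changes in this step.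

Which bonds change, then? Two bonds break, C2-N4 and C3-N6, and the six-membered ring opens at both nitrogens. N6-N4 rises to a triple bond, and the two nitrogens leave as dinitrogen. What is new in the carbon product? C2-C9 rises to a double bond, C5-C3 rises to a double bond, and C9-C5 drops to a single bond. C2 is now an alkene carbon with its hydrogen and its methyl group, and the stereocentre is gone. The double bond at C2-C9 is drawn trans, with the methyl group on C2 opposite C5 on C9. C3 is a terminal methylene, and C5 still bears the dioxolane ring.

Barriers from the reactant at its lowest located minimum, in electronic energy, in the gas phase, on geometries optimised at B3LYP-D3(BJ)/def2-SVP. This step's barrier reads 9.9 kcal/mol at B3LYP/def2-SVP and 8.8 kcal/mol at B3LYP-D3(BJ)/def2-SVP, a move by -1.1 kcal/mol. Over 326 steps of the class, computed alike, that change has a median of -0.2 kcal/mol; its middle eight tenths run from -0.8 kcal/mol to +0.4 kcal/mol: this step lies under the lower end of that span. Between B3LYP/def2-SVP and B3LYP-D3(BJ)/def2-SVP the class's median move is small, -0.2 kcal/mol: on a next step of this class computed alike it is the allowance that counts: 0.6 kcal/mol around the barrier at B3LYP/def2-SVP with the median added, as in eight of ten or more of these steps. Held against this step: the sum, 9.7 kcal/mol, lies 0.9 kcal/mol from the barrier at B3LYP-D3(BJ)/def2-SVP, 8.8 kcal/mol: outside the allowance.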